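`c1cncc(-c2ccc([C:9]3=[CH:5][C:8](=[O:7])[C:10](=[O:1])[O:4]3)cc2)c1`

Reading the drawing from the reacting atoms outward, C9 carries the aryl group, a para-disubstituted benzene ring with a pyridine ring on its other end, and C9 is also bonded to the ring oxygen O4 and double-bonded to C5: `c1cncc(-c2ccc([C:9]3=[CH:5][C:8](=[O:7])[C:10](=[O:1])[O:4]3)cc2)c1>>c1cncc(-c2ccc([C:9]([CH:5]=[C:8]=[O:7])=[O:4])cc2)c1.[C-:10]#[O+:1]`.

The step drawn here, read from left to right, is a loss of carbon monoxide from a furan-2,3-dione to an alpha-oxoketene.

The starting dione is a five-membered ring of C9, C5, C8, C10 and O4. C5 bears one hydrogen and links C9 to the ketone carbon C8, which holds O7. Next to C8 sits C10, a second carbonyl carbon, which holds O1 and is tied to O4. C8 and C10 carry neither hydrogen nor substituent. Two bonds break, both at C10: O4-C10 and C10-C8. C10 leaves with O1 as a free two-atom molecule, drawn with a minus charge on carbon and a plus charge on oxygen. C10-O1, a double bond in the ring, is drawn triple in that molecule. In the open-chain product, O4-C9 rises to a double bond, and C9 is now a ketone carbon with the aryl group on it. C5-C9 drops to a single bond. C8-C5 rises to a double bond, and C8, bonded now to C5 and O7 alone, is the carbonyl carbon of the ketene.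

Each barrier stands above the reactant at its lowest located minimum; every structure stays as optimised in the gas phase; a solvent model changes the energy alone; every barrier here is an electronic energy at B3LYP-D3(BJ)/def2-SVP.

This step's barrier is 32.1 kcal/mol in a conductor-like polarizable continuum model of acetonitrile and 33.3 kcal/mol in the SMD (solvation model based on density) continuum model of acetonitrile, and the shift is +1.2 kcal/mol.

Across the 368 steps counted in this class, a median shift of +1.2 kcal/mol is found, and a span of +0.9 kcal/mol to +1.5 kcal/mol for eight of ten; this step is one of the counted; it lies within that span.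

Turning to a further step of this class, add 1.2 kcal/mol to the value in the conductor-like model of acetonitrile, and the result estimates that step's barrier in the SMD model of acetonitrile, the margin being 0.3 kcal/mol, the farthest that the span runs from its median; no error of a continuum model is in that margin, only the spread of the shift.

For the step at hand, 32.1 kcal/mol plus 1.2 kcal/mol gives 33.3 kcal/mol, the very value computed in the SMD model of acetonitrile, to the tenth; without the 1.2 kcal/mol of the rule the gap is 1.2 kcal/mol.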